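The bonds that have to go in `C[N:2](C)[C@@:9]1(CC=O)[N:4]=[N:3]1>>C[N:2](C)[C:9]CC=O.[N:4]#[N:3]` are C9-N4 and C9-N3, the two single bonds that tie carbon C9 to the ring nitrogens N4 and N3. The step drawn here, read from left to right, is a loss of dinitrogen from a diazirine to a carbene. The reactant `C[N:2](C)[C:9]1(CC=O)[N:4]=[N:3]1` is a neutral molecule built on a ring of three atoms, C9, N3 and N4, in which N3 and N4 are joined by a double bond and carry no substituent. C9 is the one carbon of the ring and bears two groups outside it. One is a dimethylamino group, attached through N2, which carries the two methyl groups. The other is a methylene group joined in turn to an aldehyde group, so the aldehyde carbon stands two bonds from C9. C9 has four neighbours in the reactant: N2, N3, N4 and the methylene carbon. Breaking C9-N4 and C9-N3 in the same step parts N3 and N4 from C9 as one unit, with the two nitrogens still joined to each other. That unit leaves as dinitrogen `[N:4]#[N:3]`. In it, N4-N3 rises to a triple bond. The other product, the carbene `C[N:2](C)[C:9]CC=O`, keeps C9 with two neighbours, N2 and the methylene carbon. The bond N2-C9 is drawn as a single bond on each side of the arrow, and the two methyl groups on N2 stand unchanged. The methylene group and the aldehyde group also appear unchanged, so the carbene centre C9 has an amino nitrogen on one side and a carbon chain ending in an aldehyde on the other. No bond forms between atoms that were apart in the reactant: every pair of atoms bonded in the products is already bonded there. Two bonds break, one molecule goes in and two come out, and no formal charge is drawn on any atom on either side. Of the groups at the reacting atoms, N2 with its methyl groups and the methylene group with its aldehyde sit directly on C9, while N3 and N4 are bonded to nothing but each other and C9. How far a bond has come means the share that it has made of its change in Wiberg bond order between the path's two ends; energies are electronic, at B3LYP-D3(BJ)/def2-SVP, in the gas phase, counted from the minimum at the reactant end of the path. This step's barrier is 14.9 kcal/mol and its reaction energy -18.5 kcal/mol. The saddle point has C9-N4 at 1.61 Å (bond order 0.80) and C9-N3 at 1.98 Å (bond order 0.50). At the saddle point the two breaking bonds have come 30% of their way on the mean; its class, 54 steps computed alike, has a median of 37%, with eight of ten from 31% to 42%: this step lies at the lower edge of that span, within a point of its end. Of these steps the half with a reaction energy of +2.2 kcal/mol or under has its saddle points at a median of 35%, the other half at 41%: in this class the bonds have come less far at the saddle points of the steps with the lower reaction energies; this step is of the half with the lower reaction energies. Three classes, computed alike and ordered by their median reaction energies, each with that median and, behind it, the median of how far the bonds have come at its saddle points: a 1,3-dipolar cycloaddition of a nitrile ylide to an alkene, 168 steps: -61.8 kcal/mol, 23%; a 1,4-shift of a hydrogen from the syn alkyl group of a carbonyl oxide to its end oxygen, 39 steps: -17.0 kcal/mol, 43%; this step's class, 54 steps: +2.2 kcal/mol, 37%. On a next step of this step's class allow for 6 points to either side of the class's median: eight of ten or more of its steps lie within that; less far the lower that next step's reaction energy. At the more reliable ωB97M-V/def2-TZVP the median reaction energy for this step's class would be about -3 kcal/mol in place of +2.2 kcal/mol, so over half of the steps counted for it are downhill, not uphill. At ωB97M-V/def2-TZVP the median reaction energy for the 1,3-dipolar cycloaddition of a nitrile ylide to an alkene would be about -70 kcal/mol in place of -61.8 kcal/mol.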